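`N[O:1]/[CH:3]=[C:9](/O)[CH:8]=O`

The alkene carbon C3 bears one hydrogen and an aminooxy group, attached through O1, and its partner C9 bears a hydroxyl group and a formyl group, whose carbon is C8, in the reaction `N[O:1]/[CH:3]=[C:9](/O)[CH:8]=O>>O[C:9]#[CH:3].N[O:1][CH:8]=O`. The class of this step gathers steps that start from one molecule, drawn from a public data set and recomputed alike, in each of which, as here, a carbon-oxygen bond forms, a carbon-carbon bond breaks, a carbon-oxygen bond breaks and a carbon-carbon double bond becomes a triple bond. Of a structure only the changing bonds, and which of them have an atom in common, decide on membership; 10 non-hydrogen atoms is the largest member's size. The reactant is an enol at C9, an aldehyde at C8 and, through O1, an oxygen-substituted hydroxylamine, and all three species are drawn neutral. One molecule gives two. The atoms O1, C3, C9 and C8 lie along a chain of three bonds in the reactant, and C8-O1 forms between the two ends of that chain. At the saddle point these reacting atoms form a ring of four atoms. C9-C8 breaks and C3-O1 breaks, and the formyl group passes from C9 to O1. O1 exchanges C3 for C8 as its carbon partner and keeps its amino group. C9-C3 rises to a triple bond, which gives ethynol, `[CH:3]#[C:9]O`, with the hydroxyl group on C9 and the hydrogen on C3. The second product, `NOC=O`, is the formyl ester of hydroxylamine. On geometries from B3LYP-D3(BJ)/def2-SVP throughout: electronic energies in the gas phase, with barriers from the minimum at the reactant end of the path. The barrier of this step: 84.2 kcal/mol at B3LYP/def2-SVP; 83.6 kcal/mol at B3LYP-D3(BJ)/def2-SVP; the move, -0.6 kcal/mol. Of its class 87 steps are computed alike: for them that move has a median of +0.1 kcal/mol, and eight of ten lie between -0.6 kcal/mol and +0.7 kcal/mol: this step lies at the lower edge of that span. A small median move, +0.1 kcal/mol: the allowance is what to mind; take the barrier at B3LYP/def2-SVP of a next step computed alike and add the median of its class; the barrier at B3LYP-D3(BJ)/def2-SVP should lie within 0.7 kcal/mol of that: it held in eight of ten or more of these steps. Left as it stands, this step's 84.2 kcal/mol at B3LYP/def2-SVP lies 0.6 kcal/mol from its barrier at B3LYP-D3(BJ)/def2-SVP; adding the median gives 84.3 kcal/mol and leaves 0.7 kcal/mol: within the allowance; here the barrier at B3LYP/def2-SVP taken as it is lies nearer than the sum. This step belongs to the 87 steps counted.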